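`CO[C:8]1=[C:3](COC(C)=O)[CH2:2][S:4](=O)(=O)[CH2:7]1>>CO[C:8]([C:3](COC(C)=O)=[CH2:2])=[CH2:7].O=[S:4]=O`

`CO[C:8]1=[C:3](F)[CH2:2][S:4](=O)(=O)[CH2:7]1>>CO[C:8]([C:3](F)=[CH2:2])=[CH2:7].O=[S:4]=O`

The two reactions drawn here belong to one class: read from left to right, each is a cheletropic loss of sulfur dioxide from a 3-sulfolene to a diene.

The single change between the two structures sits on C3: the acetoxymethyl member carries an acetoxymethyl group there, the fluoro member a fluorine atom. Everything else in the drawings is shared. Each reactant is a five-membered ring of four carbons and one sulfur, with two oxygens doubly bonded to the sulfur. Going round the ring: C8 carries a methoxy group and is double-bonded to C3; C3 is bonded to the methylene C2; C2 to S4; S4 to the methylene C7; and C7 back to C8. Bonds that break, alike in both members: C2-S4 and C7-S4, the two links from the sulfur to the ring carbons. No bond forms between atoms that were apart. In the carbon chain left behind, C2-C3 rises to a double bond, C8-C7 rises to a double bond, and C3-C8 drops to a single bond. Where the changed group sits: on C3, an atom in neither breaking bond, but next to C2, which is in one of them. In the acetoxymethyl member a methylene links C3 to the ester oxygen; in the fluoro member the fluorine is bonded to C3 directly. Products: sulfur dioxide, made of S4 and its two oxygens, and an open-chain diene with C2 and C7 as its methylene ends, the methoxy group on C8 and the changed group still on C3.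

A gap is called only where it is larger than 1.0 kcal/mol; the energies in both media rest on the geometries optimised in the gas phase; a barrier means, for both members, the height above the reactant at its lowest located minimum; the numbers compared are electronic energies at B3LYP-D3(BJ)/def2-SVP. In the gas phase the barrier is 15.0 kcal/mol for the acetoxymethyl member and 19.5 kcal/mol for the fluoro member, a gap of 4.5 kcal/mol with the acetoxymethyl member as the lower. For the acetoxymethyl member the barrier in a conductor-like polarizable continuum model of acetonitrile is 15.8 kcal/mol, for the fluoro member it is 18.1 kcal/mol, a gap of 2.3 kcal/mol with the acetoxymethyl member as the lower. Going from the gas phase to the conductor-like model of acetonitrile, the barrier of the acetoxymethyl member moves by +0.8 kcal/mol, that of the fluoro member by -1.4 kcal/mol: the gap (the fluoro member's barrier less the acetoxymethyl member's) goes from +4.5 kcal/mol to +2.3 kcal/mol and so moves by 2.2 kcal/mol. For the 397 pairs counted in this class, which 293 reactions make up, a single barrier moves by a median of 0.9 kcal/mol, the gap of a pair by a median of 0.7 kcal/mol, signs left aside; eight of ten gaps keep within 1.5 kcal/mol; where the gap is called in the gas phase, in 225 pairs, the order holds in the conductor-like model of acetonitrile in 173, turns in 1 and is too close to call in 51; this pair is among those counted. As for a further pair of this class, the gap in the conductor-like model of acetonitrile is usually found within 1.5 kcal/mol of the gap in the gas phase; against a gap's 0.7 kcal/mol, a barrier's own median move is 0.9 kcal/mol: more, but not twice as much; the 1.5 kcal/mol comes from the spread of the gaps' moves and holds nothing of the error of the continuum model. This pair's own move of the gap, 2.2 kcal/mol, lies beyond the 1.5 kcal/mol of eight in ten; the pair's order holds: the acetoxymethyl member has the lower barrier in the gas phase and in the conductor-like model of acetonitrile.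

How often such an estimate holds was counted on some computed cases of the class; for further cases it may hold less often.

The gas-phase barriers are better taken from ωB97M-V/def2-TZVP, which on the same geometries gives 29.6 kcal/mol for the acetoxymethyl member and 32.4 kcal/mol for the fluoro member. In acetonitrile, by the same solvent shifts as above, they become 30.4 kcal/mol for the acetoxymethyl member and 31.0 kcal/mol for the fluoro member, so there the two barriers are too close to rank.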